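What could the forecaster see, and what was hidden from it? It saw the two drawn structures, the reactant `C[C:8]1([C@H:3](C)[OH:6])N[NH:9]1` and the product `C[C@:8]1([OH:6])N[NH:9][C@@H:3]1C`, together with the list of bonds that change. It saw no number of any calculation.

What do the drawings alone say? In the reactant C8 sits in a three-membered ring with two nitrogen atoms, one of them N9, and it carries C3 outside that ring. C3 bears the hydroxyl oxygen O6. In the product C3 is a ring atom of a four-membered ring, and O6 stands on C8. Four bonds differ between the two pictures: C3-N9 forms, C8-O6 forms, C3-O6 breaks, C8-N9 breaks. The reacting atoms C3, O6, C8 and N9 make up a ring of four atoms at the saddle point.

What did the forecaster make of this? The forecaster reasoned that a step in which four bonds change at once should be costly. It thought that oxygen and nitrogen would each bind poorly while bridging two carbon atoms. The forecaster argued that opening the small ring to the wider one should give back some energy, and that the methyl groups should steady the two carbons. The forecaster expected a barrier above that of ordinary pericyclic steps. On the forming bonds, it reasoned that the contact to oxygen should be the shorter of the two, since oxygen would have the shorter bonding distance. The forecaster judged that the four-centre arrangement would force symmetric partial bonding, and it concluded that the transition state should be central.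

What has to be known about geometry? The calculation gives C3-N9 at 2.22 Å and C8-O6 at 1.96 Å and C3-O6 at 2.06 Å and C8-N9 at 1.97 Å at the transition state. How far has each bond changed there? A convention is needed for that question: the charges are IAO charges and the bond orders are of Wiberg's kind, in the IAO basis, at B3LYP-D3(BJ)/def2-SVP on the data set's geometries. For the forming pair, C3-N9 stands at 32% of its change in bond order at the transition state, and C8-O6 stands at 35% of its change in bond order. For the breaking pair, C3-O6 stands at 71% of its change in bond order, and C8-N9 stands at 69% of its change in bond order. Over all four, the four forming and breaking bonds have made 52% of their change in bond order on average. The calculation also gives a synchronicity of 0.77 at the transition state.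

How high is the saddle point? An energy needs its convention as well: energies are given in electronic energy at B3LYP-D3/TZVP in the gas phase, unless something else is named, and a barrier is counted from the reactant as the data set optimised it on its own. The RGD1 data set reports no path followed from this saddle point at a DFT level; it assigned the saddle point to this reaction with a trained classifier; the energies, at B3LYP-D3/TZVP, are the set's own, and the bond orders and charges are ours, at B3LYP-D3(BJ)/def2-SVP on the set's geometries. The calculation gives a barrier in electronic energy at B3LYP-D3/TZVP in the gas phase (above the reactant as the data set optimised it on its own) that comes to 76.4 kcal/mol. For the two sides it gives a -5.7 kcal/mol reaction energy in electronic energy at B3LYP-D3/TZVP in the gas phase (between the molecules of the two sides, each as the data set optimised it on its own). The way back meets an 82.1 kcal/mol reverse barrier in electronic energy at B3LYP-D3/TZVP in the gas phase (above the product as the data set optimised it on its own).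

Now the verdicts, item by item. On the barrier: the blind forecast of 45.0 kcal/mol for the barrier in electronic energy at B3LYP-D3/TZVP in the gas phase (above the reactant as the data set optimised it on its own) was 31.4 kcal/mol too low. On the carbon-nitrogen contact: the blind forecast of 2.10 Å for C3-N9 at the transition state was 0.12 Å too short, which counts as a hit. On the carbon-oxygen contact: the forecast of 2.00 Å for C8-O6 was 0.04 Å too long, which counts as a hit. On the position of the saddle point: the blind forecast that the transition state would be central holds: the transition state is central.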